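Given `C[O:7][C@H:9](C)[CH2:2][OH:4]>>C[O:7][CH2:2][C@H:9](C)[OH:4]`, in which C9-O4 and C2-O7 form and C9-O7 and C2-O4 break, how large is the barrier of this step, and what is to be allowed for on a next step of its kind?

Sorted by what happens to the bonds, this step stands with steps that start from one molecule, from two public data sets, recomputed alike, in which likewise two carbon-oxygen bonds form and two carbon-oxygen bonds break. Of a structure only the changing bonds, and which of them have an atom in common, decide on membership; 9 non-hydrogen atoms is the largest member's size.

The reactant is a neutral chain of three carbons that is both a methyl ether and a primary alcohol. C9 is a stereocentre: it bears one hydrogen, a methyl group, the ether oxygen O7 and the methylene carbon C2. O7 carries the ether's methyl group as its second substituent. C2 bears two hydrogens and the hydroxyl oxygen O4, which has one hydrogen of its own. Each oxygen has to pass from the carbon it is drawn on to the neighbouring carbon. At the saddle point the reacting atoms C2, O4, C9 and O7 form a ring of four atoms. The product is a methyl ether at the methylene end and a secondary alcohol at the stereocentre: the new bonds give C2 the methoxy oxygen O7 and C9 the hydroxyl oxygen O4.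

Both barriers are electronic energies in the gas phase, counted from the minimum at the reactant end of the path, on geometries from B3LYP-D3(BJ)/def2-SVP. From B3LYP/def2-SVP to B3LYP-D3(BJ)/def2-SVP this step's barrier goes from 84.3 kcal/mol to 84.1 kcal/mol: by -0.2 kcal/mol. Over 127 steps of the class, computed alike, that change has a median of -0.3 kcal/mol; its middle eight tenths run from -0.6 kcal/mol to 0.0 kcal/mol: this step lies inside that span. In the median the class hardly moves, by -0.3 kcal/mol: what matters is the allowance; the barrier at B3LYP-D3(BJ)/def2-SVP of a next step computed alike is estimated by its barrier at B3LYP/def2-SVP with the class's median added, give or take 0.3 kcal/mol: the sum lay that near in eight of ten or more of the steps counted. Taken as it is, this step's barrier at B3LYP/def2-SVP misses the one at B3LYP-D3(BJ)/def2-SVP by 0.2 kcal/mol; with the median added the sum reads 84.0 kcal/mol and misses by 0.1 kcal/mol: within the allowance. The 127 steps counted include this step.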